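A: The forecaster saw the drawn structures and the bonds that change, and it saw no number of the calculation. Here is the step as drawn: `C1CN(c2n[c:4](nc(c2)C(C)(C)C)[Cl:7])CCN1C.c1cccc[c:5]1[O-:3]>>c1cccc[c:5]1[O:3][c:4]1nc(N2CCN(CC2)C)cc(C(C)(C)C)n1.[Cl-:7]`

A: In kind, the step is an attack of an anion at an aromatic carbon that carries a halogen.

B: What can be read off the drawing?

A: The substrate carries Cl7 on C4, between two ring nitrogens, and the phenoxide brings O3. C4-O3 forms and C4-Cl7 breaks.

B: What did the forecaster argue from when it thought about the barrier?

A: The forecaster reasoned that the piperazinyl nitrogen would donate strongly into the ring and reduce its ability to accept charge. The forecaster thought that phenoxide would be a weak nucleophile with its charge spread into its own ring. The forecaster reasoned that the anion would carry no extra burden in the gas phase. The forecaster argued that ion-dipole and hydrogen contacts would hold the partners together and count against the barrier.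

B: And the bonds at the transition state?

A: The forecaster judged chloride a good leaving group and the ring not strongly electron-poor. It expected a single step with no stable addition intermediate. C4-Cl7 should be clearly stretched at the saddle point. C4-O3 should be appreciably longer there than in the product.

B: What does the calculation say?

A: Energies and geometries come from the neural network potential OrbMol v2. Barriers start from the complex of both partners, in gas-phase free energy (298 K, 1 atm, low modes treated after Grimme). Computed, the step has a barrier that comes to 23.2 kcal/mol. The blind guess of 16.0 kcal/mol for the barrier lay 7.2 kcal/mol too low. The barrier counts from one arrangement and conformer of the partners, and a lower one may exist.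

B: And the balance of the step?

A: Overall the calculation finds a reaction energy of -14.7 kcal/mol from one end of the path to the other, the products lying together as one complex.

B: Now the bonds.

A: Bond orders (Wiberg) and charges are those of GFN2-xTB. The substrate has taken up electron density at the saddle point, and the phenoxide has given up electron density at the transition state. Around O3 the computation finds a C4-O3 bond order of 0.50 in the transition state beside a C5-O3 bond order of 1.19.

B: What are the lengths on the oxygen side?

A: The optimised structures show C4-O3 of length 1.35 Å at the product end of the path and C4-O3 measuring 1.76 Å in the transition structure. The forecast of 1.83 Å for C4-O3 turned out 0.07 Å too long.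

B: And the chlorine side?

A: The optimised saddle carries a C4-Cl7 bond order of 0.87. The geometries have C4-Cl7 at 1.76 Å at the start of the path and C4-Cl7 measuring 1.80 Å in the transition state. The guess of 2.10 Å for C4-Cl7 was 0.30 Å too long. The potential imitates ωB97M-V in def2-TZVPD. The energy of the saddle point was lowered by three tenths of a kcal/mol, to match DFT on steps of this kind.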